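The groups at the reacting atoms can be read straight off `C[C:5](=[O:8])[C:7](C(F)(F)F)=[C:4]=[O:6].C[C:1]#[CH:2]>>C[c:5]1[o:8][cH:2][c:1](C)[c:4](=[O:6])[c:7]1C(F)(F)F`: in the left-hand molecule, C7 carries a trifluoromethyl group and links the ketene carbon C4, which bears O6, to the carbonyl carbon C5, which bears a methyl group and O8; in the right-hand molecule, C1 carries a methyl group and C2 a hydrogen. The step drawn here, read from left to right, is a [4+2] cycloaddition of an alpha-oxoketene with an alkyne to a 4H-pyran-4-one. The left-hand molecule is a ketene with a ketone carbonyl group on its alpha carbon C7, and the right-hand molecule is propyne, a terminal alkyne. The product is a single molecule built on a ring of six atoms, five carbons and one oxygen. Two bonds are new on the product side: O8-C2 joins the ketone oxygen to the alkyne carbon that bears hydrogen, and C4-C1 joins the ketene carbon to the alkyne carbon that bears the methyl group. No atom leaves either reactant. O8-C5 drops to a single bond, C7-C4 drops to a single bond and C2-C1 drops to a double bond, while C5-C7 rises to a double bond. In the product, the methyl group on C1 stands next to C4, the hydrogen on C2 next to O8, and the trifluoromethyl group on C7 between C4 and C5. Each reaction energy is taken between the separate, relaxed molecules of the two sides; the geometries come from B3LYP-D3(BJ)/def2-SVP and stay the same at both levels; all energies are electronic energies in the gas phase. For this step the calculation gives a reaction energy of -61.8 kcal/mol at B3LYP-D3(BJ)/def2-SVP and of -55.1 kcal/mol at ωB97M-V/def2-TZVP; that is a shift of +6.7 kcal/mol. Within the class, over 277 counted steps, the shift has its median at +6.0 kcal/mol; +4.5 kcal/mol to +7.2 kcal/mol holds eight of ten; among those counted, this step lies inside that span. For a further step of this class, add 6.0 kcal/mol to the value at B3LYP-D3(BJ)/def2-SVP, and the result estimates its reaction energy at ωB97M-V/def2-TZVP; the margin is 1.5 kcal/mol (how far the span above reaches from its median); it is the shift's spread that the margin measures: how near either level comes to the true value is another matter. On this step: -61.8 kcal/mol plus 6.0 kcal/mol gives -55.8 kcal/mol; at ωB97M-V/def2-TZVP the calculation gives -55.1 kcal/mol; the difference, 0.7 kcal/mol, is inside the margin.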